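What can be read off the drawings before any number is trusted? In `C[C:3](C)=[S+:1][O-:9]` two methyl groups sit on C3, and in `[CH2:3]=[S+:1][O-:9]` two hydrogens sit there. The partner in both is ethylene, `[CH2:4]=[CH2:5]`. C3 is itself a reacting atom: C3-C4 forms on it, O9-C5 forms at the other end of the three-atom unit, and the drawn product has a five-membered ring. C4-C5 drops to a single bond, and so does C3-S1.

The forecaster reasoned that the methyl groups would have to bend back as C4 came in. It reasoned that the hydrogens of ethylene would push against them. The forecaster thought the methyl groups would also stabilise the starting molecule by donating into the carbon-sulfur double bond. Both effects should point toward a higher barrier for the methyl member, and the forecaster expected the hydrogen member to have the lower one. The forecaster expected the gap to be set mainly at the forming C3-C4 bond. It guessed a definite size for that gap as well.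

Energies are given in electronic energy at ωB97M-V/def2-TZVP//B3LYP-D3(BJ)/def2-SVP in the gas phase, unless something else is named, and a barrier is counted from the separated molecules. The blind forecast that the hydrogen member would have the lower barrier holds: the barrier in electronic energy above the separated molecules at ωB97M-V/def2-TZVP//B3LYP-D3(BJ)/def2-SVP in the gas phase for the hydrogen member, 20.8 kcal/mol, is lower than that for the methyl member, 23.7 kcal/mol. On the size of the gap, the blind forecast of 3.0 kcal/mol for the gap by which the hydrogen member would lie below the other, both barriers taken in electronic energy above the separated molecules at ωB97M-V/def2-TZVP//B3LYP-D3(BJ)/def2-SVP in the gas phase, came out 0.1 kcal/mol too large, which counts as a hit. Set member against member, the barrier in electronic energy above the separated molecules at ωB97M-V/def2-TZVP//B3LYP-D3(BJ)/def2-SVP in the gas phase of the methyl member lies 2.9 kcal/mol above that of the hydrogen member.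

Does anything in the geometry of the saddle points go with that gap? What has to be known is the length of each forming bond, beginning on the atom that carries the varied group. The methyl member has C3-C4 at 2.20 Å and O9-C5 at 2.18 Å at the transition state of the methyl member, and the hydrogen member has C3-C4 at 2.20 Å and O9-C5 at 2.24 Å at the transition state of the hydrogen member. The oxygen end deserves its own look: O9-C5 at the transition state of the methyl member, 2.18 Å, is shorter than that bond at the transition state of the hydrogen member, 2.24 Å.

Lengths alone leave open how far each bond has changed. The bond orders are of Wiberg's kind, in the IAO basis, at B3LYP-D3(BJ)/def2-SVP. With that measure in hand, the two members are about the same in the C3-C4 distance, the share of its change in bond order that C3-C4 has made and the share of its change in bond order that O9-C5 has made, all at the transition state. And where do the saddle points stand on the path? The transition state is early in both members.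

Where does the step end? The reaction energy in electronic energy between the separate, relaxed molecules of the two sides at ωB97M-V/def2-TZVP//B3LYP-D3(BJ)/def2-SVP in the gas phase for the hydrogen member, -36.9 kcal/mol, is lower than that for the methyl member, -31.7 kcal/mol.

One last question: what do the geometry calculations themselves give for the two barriers? The barrier in electronic energy above the separated molecules at B3LYP-D3(BJ)/def2-SVP in the gas phase for the methyl member, 13.7 kcal/mol, is higher than that for the hydrogen member, 10.4 kcal/mol.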